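`C[C:4]([CH:9]=[CH2:5])=[CH2:8].N#C[C:7]#[C:2]C#N>>C[C:4]1=[CH:9][CH2:5][C:7](C#N)=[C:2](C#N)[CH2:8]1`

`N#C[C:4]([CH:9]=[CH2:5])=[CH2:8].N#C[C:7]#[C:2]C#N>>N#C[C:4]1=[CH:9][CH2:5][C:7](C#N)=[C:2](C#N)[CH2:8]1`

Read from left to right, both reactions drawn here are of one class: each is a Diels-Alder reaction with an alkyne as the dienophile.

One group separates these two drawings: the methyl member has a methyl group on C4, and the cyano member has a cyano group on that same carbon. In each member the diene is a four-carbon chain running C8, C4, C9, C5, with double bonds at C4-C8 and C5-C9. The methyl member's diene is isoprene, and the cyano member's has the same skeleton. The partner in both is dicyanoacetylene, the alkyne C7-C2 with one cyano group on each carbon. Two new single bonds form, C5-C7 and C8-C2, joining the ends of the diene to the alkyne carbons. No bond breaks. In the same step C4-C8 and C5-C9 drop to single bonds, C9-C4 rises to a double bond, and C7-C2 goes from triple to double. The changed group stands on an inner carbon of the diene: C4 forms no new bond of its own, but it is next to C8, which does. Each product is a six-membered ring of C4, C9, C5, C7, C2 and C8, a cyclohexadiene with ring double bonds at C9-C4 and C7-C2 and methylene carbons at C5 and C8. C7 and C2 keep their cyano groups, and C4 keeps its methyl or cyano group.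

Both members' barriers are counted from the separated molecules; no lower barrier is named where the two lie within 1.0 kcal/mol; the energies in both media rest on the geometries optimised in the gas phase; all barriers here are electronic energies from one level, B3LYP-D3(BJ)/def2-SVP. The methyl member's barrier stands at 10.8 kcal/mol and the cyano member's at 13.8 kcal/mol in the gas phase; the methyl member's is the lower by 3.0 kcal/mol. In a conductor-like polarizable continuum model of acetonitrile one finds a barrier of 7.9 kcal/mol for the methyl member and of 10.6 kcal/mol for the cyano member; the gap is 2.7 kcal/mol, and the lower barrier is the methyl member's. From the gas phase to the conductor-like model of acetonitrile the methyl member's barrier moves by -2.9 kcal/mol and the cyano member's by -3.2 kcal/mol; the gap, the cyano member's barrier less the methyl member's, goes from +3.0 kcal/mol to +2.7 kcal/mol: a move of 0.3 kcal/mol. With 61 pairs of 81 reactions of this class counted, the sizes of the moves have these medians: 1.3 kcal/mol for a barrier, 0.5 kcal/mol for a gap; for eight of ten gaps the move is 0.9 kcal/mol or less; of the 39 pairs whose gap is called in the gas phase, the order is kept in the conductor-like model of acetonitrile by 37, turned round by none and too close to call for 2; the count holds this pair too. When a further pair of the class is taken up, the gap in the conductor-like model of acetonitrile is estimated as the gap in the gas phase, plus or minus 0.9 kcal/mol in eight cases of ten; a barrier by itself moves by 1.3 kcal/mol in the median, at least twice as far as a gap (0.5 kcal/mol); the 0.9 kcal/mol comes from the spread of the gaps' moves and holds nothing of the error of the continuum model. Here the gap moves by 0.3 kcal/mol and so lies within the 0.9 kcal/mol that eight of ten keep; the methyl member has the lower barrier in the gas phase and in the conductor-like model of acetonitrile alike: the order holds.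

How often such an estimate holds was counted on some computed cases of the class; for further cases it may hold less often.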